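The two starting structures, as drawn, are `C[CH2:12][O:3][CH2:6]C#N` for the first reaction and `O=[C:13]1[CH2:8]C[C@@H:5]1O` for the second reaction. What kind of molecule is each? The molecule of the first reaction is an open-chain ether. Its oxygen O3 joins two carbons, C12 and C6. C12 bears a methyl group and the hydrogen H12; it is the inner carbon of an ethyl group. C6 bears a cyano group and the hydrogen H6. The molecule of the second reaction is a cyclic ketone with a ring of four carbons. Its carbonyl carbon is C13. On one side of C13 stands C5, which bears a hydroxyl group. On the other side stands C8, which bears the hydrogen H8. An unlabelled methylene group links C8 to C5 and completes the ring.

What happens to the ether? The whole change is drawn `C[CH2:12][O:3][CH2:6]C#N>>C[CH:12]=[O+:3][CH:6]=C=[N-].[H][H]`. C6-H6 breaks, and C12-H12 breaks. The two freed hydrogens join each other: H12-H6 forms, and dihydrogen stands at the end as a molecule of its own. C12-O3 rises to a double bond. In the heavy product O3 carries a formal positive charge and the nitrogen a formal negative one. C6 is drawn there with a double bond to the carbon of what was the cyano group, and that carbon with a double bond to nitrogen. The methyl group on C12 is untouched.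

What happens to the cyclic ketone? Here the drawing is `O=[C:13]1[CH2:8]C[C@@H:5]1O>>O=[C:13]=[CH:8]C[CH2:5]O`. C5-C13 breaks, and with it the ring is opened to a chain. C8-H8 breaks and C5-H8 forms: the hydrogen passes from one neighbour of the carbonyl carbon to the other. C8-C13 rises to a double bond. The carbonyl oxygen stays on C13, which now holds two double bonds, and the product is a ketene. The hydroxyl group stays on C5, which stands at the other end of the chain. At the transition state the reacting atoms form a ring of four atoms.

Where are the two reactions alike, read off the drawings? Each starts from a single molecule. In each, one bond forms, two bonds break, and at least one single bond rises to a double bond. In each a carbon gives up a hydrogen, and each product holds a carbon with two double bonds.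

Where do they part? One starting molecule is a chain with an ether oxygen and a cyano group, the other a ring with a carbonyl and a hydroxyl group. In one, both broken bonds are bonds to hydrogen, and the new bond joins two hydrogens. In the other, a carbon-carbon bond is among the broken ones, and the hydrogen finds a new carbon within the same molecule. One product is drawn with formal charges, the other with none. On the count of molecules and on hydrogen, the first reaction turns one molecule into two, the second reaction one into one; in both a hydrogen is among the atoms whose bonds form or break.

How high is each barrier, and in which kind of energy is it told? All barriers here stand at ωB97M-V/def2-TZVP on geometries from B3LYP-D3(BJ)/def2-SVP in the gas phase; each barrier is counted from the minimum at the reactant end of the path. Zero-point and thermal terms come from the frequencies at B3LYP-D3(BJ)/def2-SVP, at 298.15 K. The first reaction's barrier in kcal/mol: electronic energy 83.3; with zero-point energy 77.2; enthalpy 77.1; free energy (harmonic, 1 atm) 78.0; free energy (low modes after Grimme, 1 M) 77.5. The barrier of the second reaction, kind by kind, in kcal/mol: 81.5 (electronic energy), 78.2 (with zero-point energy), 78.0 (enthalpy), 78.5 (free energy, harmonic, 1 atm), 78.4 (free energy, low modes after Grimme, 1 M).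

What does zero-point energy do to each barrier? In the calculation, zero-point energy shifts the first reaction's barrier by -6.1 kcal/mol and the second reaction's by -3.3 kcal/mol; 2.8 kcal/mol lies between the two steps, and the lower one is the first reaction's.

What comes with the step from enthalpy to free energy? Going from enthalpy to free energy (harmonic, 1 atm) moves the first reaction's barrier by +0.9 kcal/mol and the second's by +0.5 kcal/mol: about the same step in both.

How do the two zero-point steps stand among other computed reactions of their own kinds? The first reaction's zero-point step, -6.1 kcal/mol, lies between the first and the last tenth of the 1,588 computed reactions in which one molecule ends as more: median -4.2 kcal/mol, first and last tenth -6.1 kcal/mol and -2.3 kcal/mol. For its part, -3.3 kcal/mol is the second reaction's zero-point step; the 5,363 computed reactions in which one molecule stays one have a median of -2.2 kcal/mol, with the first tenth at -3.9 kcal/mol and the last at -0.9 kcal/mol: it lies between the two tenths.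

What does the change of standard state bring? From 1 atm to 1 M neither free-energy barrier moves: in each reaction one species becomes one saddle point.

Which barrier stands above the other, and does the answer depend on the kind of energy? Set side by side, in electronic energy the first reaction's barrier is the higher by 1.8 kcal/mol; in free energy (low modes after Grimme, 1 M) the second reaction's is, by 0.9 kcal/mol: the order has turned round.

How common is this order of the zero-point steps among pairs of this kind? Here the zero-point step is the lower for the reaction whose molecule ends as more, as in 73 of 100 pairs of this kind.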